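This discussion starts at the reactant end of the path, with one species, and the step as drawn is `COC(=O)C[C@H](C)[CH:9]=[O+:7][BH-:3](C)C>>COC(=O)C[C@H](C)[CH2:9][O:7][B:3](C)C`. The step drawn here, read from left to right, is a hydride shift from boron to carbon in the Lewis adduct of a borane and a carbonyl compound. On the left of the arrow, B3 carries two methyl groups, H3 and O7, and bears the formal negative charge. O7 bears the formal positive charge and is joined to C9 by a double bond. C9 carries one hydrogen of its own, and its remaining bond goes to a stereogenic carbon with a methyl group; from that carbon a methylene group leads on to a methyl ester group. This whole chain is drawn alike on both sides of the arrow.

On the right of the arrow, the former H3 stands on C9, which now holds two hydrogens, and B3 is neutral with three substituents: its two methyl groups and O7. O7 carries no formal charge there. Reading the two drawings against each other gives the bonds that change in the same step: H3-C9 forms, B3-H3 breaks, and C9-O7 drops to a single bond. What the drawings leave open is where along the path the transition state lies, how high it stands, and how far the forming and breaking bonds have come when it is reached.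

To put numbers on these matters, two conventions apply. Throughout, barriers are counted from the minimum at the reactant end of the path; unless something else is named they are given in electronic energy, in the gas phase, at B3LYP-D3(BJ)/def2-SVP. Likewise, the bond orders are of Wiberg's kind, in the IAO basis.

The atom to watch is H3, with its distance to C9 and its distance to B3. 1% into the stretch of the path in which the bonds change, the electronic energy at B3LYP-D3(BJ)/def2-SVP in the gas phase stands at 12.4 kcal/mol above the minimum at the reactant end of the path; H3-C9 is 2.14 Å long (bond order 0.04), B3-H3 is 1.23 Å long (0.88). Where does the transition state lie? The transition state lies at 20% of the stretch of the path in which the bonds change. How high does it stand? The computed climb comes to a barrier of 13.1 kcal/mol in electronic energy above the minimum at the reactant end of the path at B3LYP-D3(BJ)/def2-SVP in the gas phase, with a barrier of 12.1 kcal/mol in electronic energy above the minimum at the reactant end of the path at ωB97M-V/def2-TZVP//B3LYP-D3(BJ)/def2-SVP in the gas phase beside it. How far have the two bonds at H3 come at the transition state? The two forming and breaking bonds have made 13% of their change in bond order at the transition state, on average: by that measure (under 40% early, over 60% late) it is early; where it lies on the way, in per cent of the stretch, is another measure. The path runs in one stage.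

Attention then returns to H3 and to its two neighbours, C9 and B3. 75% into the stretch of the path in which the bonds change, the electronic energy at B3LYP-D3(BJ)/def2-SVP in the gas phase stands at 14.6 kcal/mol below the minimum at the reactant end of the path; H3-C9 is 1.15 Å long (bond order 0.77), B3-H3 is 1.68 Å long (0.13). In the calculation, the point at 75% of that stretch is not the path's end: its energy stands 32.1 kcal/mol above the minimum at the product end of the path. The calculation gives a reaction energy of -46.7 kcal/mol in electronic energy between the minima at the two ends of the path at B3LYP-D3(BJ)/def2-SVP in the gas phase.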